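We start at the board with what is drawn: `C/[N:8]=[CH:7]/[CH:4]=[CH:2]\[O:6][C:5](=O)N1CCOCC1>>C[N:8](/[CH:7]=[CH:4]\[CH:2]=[O:6])[C:5](=O)N1CCOCC1`. On the left, N8 carries a methyl group and a double bond to C7, and C7 is joined to C4, which is double-bonded to C2. C2 carries O6, and O6 carries the carbonyl carbon C5, whose remaining neighbour beyond its oxygen is the nitrogen of a morpholine ring. On the right, C5 sits on N8 and O6 is a carbonyl oxygen on C2. So N8-C5 forms and O6-C5 breaks. Along the chain, C7-C4 rises to a double bond and C2-O6 rises to a double bond, while N8-C7 drops to a single bond and C4-C2 drops to a single bond.

The step drawn here, read from left to right, is a 1,5-shift of an acyl group from oxygen to nitrogen.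

How high should this climb be? The forecaster reasoned that the imine nitrogen was a reasonable but not strong nucleophile. The forecaster judged the carbonyl carbon C5 to be deactivated by donation from the morpholine nitrogen and the enol oxygen. The cis double bond between C4 and C2 should bring the two ends within reach at no special cost. A partly zwitterionic saddle point should get no help from solvent. The forecaster expected the step to release energy. It reasoned that an aldehyde carbonyl and a urea-like nitrogen would be gained. The loss of the imine should offset part of that gain.

For the energies we now write up, barriers are counted from the reactant at its lowest located minimum; unless something else is named they are given in electronic energy, in the gas phase, at ωB97M-V/def2-TZVP//B3LYP-D3(BJ)/def2-SVP. The calculation finds a 20.4 kcal/mol barrier in electronic energy above the reactant at its lowest located minimum at ωB97M-V/def2-TZVP//B3LYP-D3(BJ)/def2-SVP in the gas phase. The blind forecast of 27.0 kcal/mol for the barrier in electronic energy above the reactant at its lowest located minimum at ωB97M-V/def2-TZVP//B3LYP-D3(BJ)/def2-SVP in the gas phase was 6.6 kcal/mol too high.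

Now we put the other levels beside it. Keeping the structures of the saddle point and of the minima on both sides as B3LYP-D3(BJ)/def2-SVP gave them, the barrier in electronic energy above the reactant at its lowest located minimum in the gas phase is 18.1 kcal/mol at B3LYP-D3(BJ)/def2-SVP, 21.2 kcal/mol at B3LYP-D3(BJ)/def2-TZVP, 20.5 kcal/mol at M06-2X/6-31G(d) and 20.4 kcal/mol at ωB97M-V/def2-TZVP. Taking these one at a time, going from B3LYP-D3(BJ)/def2-SVP to B3LYP-D3(BJ)/def2-TZVP//B3LYP-D3(BJ)/def2-SVP, in electronic energy in the gas phase, raises the barrier, counted from the reactant at its lowest located minimum, by 3.0 kcal/mol. Alongside that, going from B3LYP-D3(BJ)/def2-SVP to M06-2X/6-31G(d)//B3LYP-D3(BJ)/def2-SVP, in electronic energy in the gas phase, raises the barrier, counted from the reactant at its lowest located minimum, by 2.4 kcal/mol.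

Where does the step lead? The path ends at a reaction energy of -6.1 kcal/mol in electronic energy between the minima at the two ends of the path at ωB97M-V/def2-TZVP//B3LYP-D3(BJ)/def2-SVP in the gas phase. We also write down a reaction energy of -8.9 kcal/mol in electronic energy between the minima at the two ends of the path at B3LYP-D3(BJ)/def2-SVP in the gas phase. The calculation adds a reaction energy of -2.2 kcal/mol in electronic energy between the separate, relaxed molecules of the two sides at ωB97M-V/def2-TZVP//B3LYP-D3(BJ)/def2-SVP in the gas phase. The blind forecast of -12.0 kcal/mol for the reaction energy in electronic energy between the separate, relaxed molecules of the two sides at ωB97M-V/def2-TZVP//B3LYP-D3(BJ)/def2-SVP in the gas phase was 9.8 kcal/mol too low.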